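The bonds to look for in `[N-:5]=[N+:1]=[O:3].CC(=O)[C:2]1=[CH:9]C(=O)C=CC1=O>>CC(=O)[C@@:2]12C(=O)C=CC(=O)[C@@H:9]1[O:3][N:1]=[N:5]2` are O3-C9 and N5-C2, which have to be made, and O3-N1 and C9-C2, each of which drops to a single bond. As drawn, from left to right, this step is a 1,3-dipolar cycloaddition of nitrous oxide to an alkene.

The small molecule is a chain of three atoms: N5 is bonded to N1, and N1 is bonded to O3. As drawn, N5 carries a formal negative charge and N1 a formal positive charge. The two ends of the chain, N5 and O3, take the new bonds, and N1 in the middle takes none. N5-N1 is drawn as a double bond on both sides of the arrow.

The alkene is a quinone: a six-membered carbon ring with two ring ketones facing each other across it and two carbon-carbon double bonds. The double bond that reacts is C9-C2. C2 carries an acetyl group and no hydrogen, and it is bonded to one ring ketone carbon. C9 carries one hydrogen and is bonded to the other ring ketone carbon. The drawn pairing puts O3 on C9 and N5 on C2. At the transition state the reacting atoms form a ring of five atoms.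

The product has a new five-membered ring of C2, N5, N1, O3 and C9, fused to the six-membered ring along C9-C2, with a nitrogen-nitrogen double bond and no formal charges. C2 now bears N5 beside its acetyl group, and C9 bears O3 and keeps its hydrogen. Both are stereocentres as drawn.

In this class two molecules meet at the saddle point; level, geometries and harmonic frequencies: B3LYP-D3(BJ)/def2-SVP, gas phase; both barriers count from the separated molecules. The energy that vibrations keep at absolute zero, the zero-point energy, differs between starting point and saddle point: that difference is added. 24.6 kcal/mol in electronic energy, 25.0 kcal/mol with zero-point energy: a correction of +0.4 kcal/mol. 76 reactions counted for the class: a median correction of +0.8 kcal/mol, four in five between +0.5 kcal/mol and +1.1 kcal/mol. What to try on a further reaction of the class: add 0.8 kcal/mol, allow a margin of 0.3 kcal/mol; at least four cases in five stayed inside that. Here: 25.4 kcal/mol by the sum, 25.0 kcal/mol by the calculation: 0.4 kcal/mol apart, outside the margin.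

How often such an estimate holds was counted on some computed cases of the class; for further cases it may hold less often.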